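Here are the drawn structures: `c1(C[CH2:1][S:5]c2nnc([nH]2)N)ccccc1.c1cccc2c1C(=O)[N:8](C2=O)[O:4]>>c1ccc(cc1)C[CH:1][S:5]c1nnc([nH]1)N.c1cccc2C(=O)[N:8]([OH:4])C(c12)=O`. The substrate on the left has a five-membered ring with three nitrogens and an amino group. That ring carries S5, and S5 is bonded to C1, a methylene carbon that also bears a benzyl group. In the phthalimide oxyl, O4 sits on N8, the nitrogen between the two carbonyl groups. Comparing the two sides, the C1-H1 bond breaks and the H1-O4 bond forms. This is a hydrogen atom transfer to the phthalimide N-oxyl radical.

The forecaster saw the structures, the bonds that change, the method and what was asked, and no number. The forecaster reasoned that the sulfur lone pair would stabilise the developing radical at C1. That should weaken this carbon-hydrogen bond compared with an ordinary secondary one. The forecaster judged that the benzyl group would add little direct conjugation, and that the ring on sulfur would slightly reduce the sulfur's donating ability. The forecaster thought the new oxygen-hydrogen bond would be relatively weak because the oxyl radical would be stabilised. The forecaster concluded that the step would be mildly uphill. The forecaster argued that an electrophilic oxyl radical and an electron-rich carbon next to sulfur should give polar help at the transition state. The forecaster reasoned that stacking between the partners might be partly given up as the reacting atoms line up, and that this would raise the barrier. The forecaster expected a small free energy correction to the barrier. The forecaster pictured a somewhat late transition state because the step would be slightly uphill. The forecaster reasoned that H1 would sit a little past the midpoint, with the H1-O4 distance short and the C1-H1 bond stretched.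

The measure is gas-phase free energy (low modes after Grimme, 298 K, 1 atm), from the complex of both partners. Geometries and energies were taken from the neural network potential OrbMol v2. The potential approximates ωB97M-V with def2-TZVPD. A small network trained on related steps at the potential's target DFT level corrected each electronic energy.

For the overall step, the calculation returns an energy change of 5.8 kcal/mol, between the minima at either end, where the products stay together as one complex. The climb itself comes out as a 16.2 kcal/mol barrier. The blind forecast of 13.0 kcal/mol for the barrier came out 3.2 kcal/mol too low. The start is one located arrangement of the partners, in one conformer, which need not be the lowest.

Now the geometry. The substrate side has an S5-C1 separation of 1.82 Å in the path's first minimum, an S5-C1 distance of 1.75 Å at the saddle and an S5-C1 distance of 1.72 Å at the product end. The oxyl side has N8-O4 of length 1.25 Å at the reactant end of the path, an N8-O4 distance of 1.33 Å in the transition state and an N8-O4 distance of 1.36 Å at the path's product end. The breaking bond shows C1-H1 of length 1.09 Å at the reactant end and a C1-H1 distance of 1.30 Å at the saddle point. The forecast of 1.32 Å for C1-H1 was 0.02 Å too long. The forming bond shows H1-O4 of length 0.98 Å at the path's end and an H1-O4 distance of 1.27 Å at the saddle point. The forecast of 1.20 Å for H1-O4 lay 0.07 Å too short. The correction enters the electronic energy only, and the thermal terms are the potential's own.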